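Groups, straight off the drawing: `O=[C:8]1[CH2:6][CH:1]=[C:4](c2cccc(Cl)c2)[CH2:3][O:5]1>>O=[C:8]=[O:5].Clc1cccc([C:4]([CH:1]=[CH2:6])=[CH2:3])c1`. As drawn, from left to right, this step is a retro-hetero-Diels-Alder loss of carbon dioxide from a 3,6-dihydro-2-pyranone to a diene.

C8 is the carbonyl carbon: it carries the exocyclic oxygen and is tied to the ring oxygen O5 and to the methylene carbon C6. O5 links C8 to a second methylene carbon, C3. C6 sits on C1 and C3 sits on C4, and the ring's one carbon-carbon double bond is C1-C4. C1 bears one hydrogen; C4 bears the meta-chlorophenyl group. The reactant is a single molecule, a six-membered cyclic ester. The product side has two molecules: carbon dioxide, made of C8 with its two oxygens, and an open-chain diene with the aryl group on C4. Two bonds break: C6-C8 and C3-O5. No bond on the product side joins a new pair of atoms. C6-C1 rises to a double bond, and C4-C3 rises to a double bond as well, giving the diene methylene ends at C6 and C3. O5-C8 rises to a double bond in the carbon dioxide. C1-C4 drops to a single bond, the link between the two double bonds of the diene.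

All energies are electronic energies in the gas phase; both levels are run on one set of geometries, from B3LYP-D3(BJ)/def2-SVP; a reaction energy is the difference between the separate, relaxed molecules of the two sides. The reaction energy of this step is 3.2 kcal/mol at B3LYP-D3(BJ)/def2-SVP, -3.4 kcal/mol at B3LYP-D3(BJ)/def2-TZVP, a shift of -6.6 kcal/mol; so the reaction energy changes sign with the level. Among the 492 steps counted for this class, shifts run from -7.1 kcal/mol to -5.9 kcal/mol in eight cases of ten, with a median of -6.4 kcal/mol; among those counted, this step lies inside that span. As to a further step of the class, the class's rule gives that step's reaction energy at B3LYP-D3(BJ)/def2-TZVP as the one at B3LYP-D3(BJ)/def2-SVP less 6.4 kcal/mol, give or take 0.7 kcal/mol, that span's farthest reach from its median; it is the shift's spread that the margin measures: how near either level comes to the true value is another matter. Applied to this step, the rule turns 3.2 kcal/mol into -3.2 kcal/mol (less 6.4 kcal/mol), against -3.4 kcal/mol at B3LYP-D3(BJ)/def2-TZVP; the two values lie 0.2 kcal/mol apart, inside the margin.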